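I begin with what the forecaster could see. It had the two drawn reactants, `C[C:8]#[C:6]O` and `N[C:3](O)=[O:5]`, and the drawn product `C[C:8]1=[C:6](O)[C@:3](N)(O)[O:5]1`. It had the list of changing bonds. It had no number from any calculation. So every figure it gave was an estimate from the drawings alone.

I read the drawings myself. C6 carries a hydroxy group and C8 carries a methyl group. C3 carries an amino group and a hydroxy group, and it is doubly bonded to O5. Two bonds form: C6-C3 forms and C8-O5 forms. C3-O5 drops to a single bond, and C6-C8 drops from a triple to a double bond. The product is one molecule with a ring of four atoms.

Now the forecaster's reasoning. The forecaster mistakenly reasoned that the hydroxy group would make C6 the electron-rich end of the alkyne, when this pi donor in fact makes the far carbon, C8, the electron-rich end. It thought that C3 would remain the electrophilic site despite its two donor groups. From that supposed polarisation it expected a shorter gap between C6 and C3 at the saddle point, and it expected a wider gap between C8 and O5. The forecaster argued that the amino and hydroxy groups on C3 would temper the electrophilicity of the carbonyl group, and that this would keep the barrier up. It also reasoned that both new bonds would have to be appreciably formed before the small ring could profit from its new sigma framework. The forecaster judged that the carbonyl pi bond would have to be given up against its donor substituents. On the energy balance it expected two sigma bonds gained for two pi bonds, with a price paid for the small ring. It concluded that the transition state should be central.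

I turn to the calculation.

The energies are electronic energies at B3LYP-D3/TZVP in the gas phase, each side as the set optimised it, each molecule on its own: the energies and the saddle point come from the RGD1 data set, which assigned the saddle point to this reaction with a trained classifier and reports no path followed from it at a DFT level. Ours are the bond orders (Wiberg, IAO basis) and the IAO charges, at B3LYP-D3(BJ)/def2-SVP on the set's geometries.

I take the carbon-carbon contact to begin with. The optimised saddle point has a C6-C3 distance of 1.75 Å at the transition state. On that distance, the forecast of 2.02 Å for C6-C3 is 0.27 Å longer than the calculated value.

Next the carbon-oxygen contact. Here the geometry shows a C8-O5 distance of 2.20 Å. The forecast of 2.45 Å for C8-O5 is 0.25 Å longer than the calculated value.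

How far has each bond come? I look at the bond orders. For the carbon-carbon bond, C6-C3 stands at 58% of its change in bond order. For the carbon-oxygen bond, C8-O5 stands at 17% of its change in bond order. I commit to the comparison: at the transition state, C6-C3 is further along than C8-O5. The two pi bonds appear as C3-O5 with a bond order of 1.25 at the transition state and C6-C8 with a bond order of 1.96. One figure covers both new bonds: on average the two forming bonds stand at 38% of their change in bond order. Where the saddle point sits is now the question, and the blind forecast that the transition state would be central does not hold: the transition state is early.

Now the energies. The balance between the two sides comes out as a -1.9 kcal/mol reaction energy. The way back has a reverse barrier of 51.2 kcal/mol above the product. In the forward direction the calculation finds a barrier above the separate reactants that comes to 49.3 kcal/mol. Regarding this height, the blind forecast of 36.0 kcal/mol for the barrier lies 13.3 kcal/mol under the calculated value. A second calculation, at the more reliable ωB97M-V/def2-TZVP//B3LYP-D3(BJ)/def2-SVP and with each molecule at its lowest located minimum, gives this step a forward barrier of 56.8 kcal/mol.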